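`C/[CH:9]=[CH:8]/[CH:6]=[O:4].CS[CH:2]=[CH2:5]`

How do these two molecules join into one ring, and how high is the climb on the way there?

Let us take it slowly, and begin with the ring of atoms in which the bonds change. It has six atoms: O4, C6, C8 and C9 from one partner, C2 and C5 from the other. Here is the reaction as drawn: `C/[CH:9]=[CH:8]/[CH:6]=[O:4].CS[CH:2]=[CH2:5]>>CS[C@@H:2]1[O:4][CH:6]=[CH:8][C@@H:9](C)[CH2:5]1`. As drawn, from left to right, this step is a hetero-Diels-Alder reaction of a heterodiene with an alkene.

Read the left side atom by atom. In `C/[CH:9]=[CH:8]/[CH:6]=[O:4]`, O4 is double-bonded to C6, C6 is joined to C8, C8 is double-bonded to C9, and C9 carries a methyl group. In `CS[CH:2]=[CH2:5]`, C2 is double-bonded to C5 and carries the methylthio group. Now read the right side. Two bonds form, C9-C5 and O4-C2, and they close the ring. C6-O4 drops to a single bond, C9-C8 drops to a single bond, and C5-C2 drops to a single bond, while C8-C6 rises to a double bond. The transition state is exo, with the methylthio group as the reference group.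

Two conventions come before we walk the path from the reactant end to the product end. Unless something else is named, barriers are counted from the complex of the two partners and given in electronic energy, in the gas phase, at B3LYP-D3(BJ)/def2-SVP. Also, by bond order is meant the Wiberg bond order in the IAO basis.

Where does the transition state lie? The transition state is reached at 40% of the stretch of the path in which the bonds change. Look there at C9 and C5, and then at O4 and C2: the point at 40% of the stretch of the path in which the bonds change has an electronic energy at B3LYP-D3(BJ)/def2-SVP in the gas phase of 20.1 kcal/mol above the complex of the two partners, with 1.94 Å for C9-C5 (bond order 0.53), 2.40 Å for O4-C2 (0.18). Which of the two new bonds has come further at this point? At the transition state, O4-C2 is less advanced than C9-C5. How early or late is this transition state? Early or late is judged here by the bond orders: on average the two forming bonds have come 36% of their way at the transition state (early under 40%, late over 60%), which makes it early; the place on the way, in per cent of the stretch, is a second measure.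

How high does it stand? The climb comes out as a barrier of 20.1 kcal/mol at B3LYP-D3(BJ)/def2-SVP in the gas phase, in electronic energy, above the complex of the two partners. Beside it stands a barrier of 24.3 kcal/mol at ωB97M-V/def2-TZVP//B3LYP-D3(BJ)/def2-SVP in the gas phase, in electronic energy, above the complex of the two partners.

Do C9-C5 and O4-C2 change together, or one after the other? Along the path O4-C2 lags behind C9-C5. Along the path the bonds change in one stage. How far along the stretch does each bond reach the middle of its change? C9-C5 has made half of its change by 38% of the stretch of the path in which the bonds change, and O4-C2 has made half of its change by 67% of that stretch.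

Follow the path on and look again at C9-C5 and O4-C2: the point at 97% of the stretch of the path in which the bonds change has an electronic energy at B3LYP-D3(BJ)/def2-SVP in the gas phase of 8.5 kcal/mol below the complex of the two partners, with 1.55 Å for C9-C5 (bond order 0.97), 1.58 Å for O4-C2 (0.84). The point at 97% of that stretch is not the path's end: its energy stands 14.4 kcal/mol above the minimum at the product end of the path. The whole step comes with a reaction energy of -22.9 kcal/mol at B3LYP-D3(BJ)/def2-SVP in the gas phase, in electronic energy, between the minima at the two ends of the path.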